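What happens to the bonds in `[H]/N=[C:6](\C)[C:8](=[C:9](N)N)[NH2:7]>>[H]/N=[C:6](\C)[C:9](N)(N)[C-:8]=[NH2+:7]`, and how high is the barrier of this step?

Begin with the bonds to be made and broken: C9-C6 forms and C8-C6 breaks. This step is classed by the bonds that change in it: a carbon-carbon bond forms, a carbon-carbon bond breaks, a carbon-nitrogen single bond becomes a double bond and a carbon-carbon double bond becomes a single bond; the other members are steps that start from one molecule, taken from a public data set and computed anew, that share this pattern. Membership goes by the changing bonds and by which of them share an atom, not by what else the molecule bears; the largest member has 10 non-hydrogen atoms.

The reactant is an open chain of four carbons: a methyl carbon, C6, C8 and C9. C6 is an imine carbon; it bears the methyl group, a double bond to a nitrogen carrying one hydrogen, and a single bond to C8. C8 bears the amino group of N7 and a double bond to C9. C9 bears two amino groups. The reactant has no ring and carries no formal charge.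

In the product, C6 with its methyl group and imine nitrogen is attached to C9. C9 now has four single bonds: to C6, to C8 and to its two amino groups. C8-C9 drops to a single bond and C8-N7 rises to a double bond. C8 carries a formal negative charge; N7 bears two hydrogens and a formal positive charge. At the saddle point three of the four labelled atoms form a ring, and the fourth lies outside it.

In this class one molecule passes through the saddle point; its barriers here are measured from the minimum at the reactant end of the path, at B3LYP-D3(BJ)/def2-SVP, gas phase, on that level's own geometries and harmonic frequencies. To the electronic barrier is added the change in zero-point energy, the energy that a molecule's vibrations keep even at absolute zero. This step's barrier goes from 76.1 kcal/mol in electronic energy to 73.5 kcal/mol with zero-point energy: by -2.6 kcal/mol. 110 steps counted for the class: a median correction of -2.0 kcal/mol, four in five between -2.6 kcal/mol and -1.6 kcal/mol; this step's correction lies at the lower end of that range. On a further step of the class take 2.0 kcal/mol off the electronic barrier and keep a margin of 0.6 kcal/mol: that held in at least four of five counted steps. Here: 76.1 kcal/mol less 2.0 kcal/mol leaves 74.1 kcal/mol, against 73.5 kcal/mol computed: 0.6 kcal/mol apart, inside the margin.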